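The forecaster had the two drawn molecules, the drawn product, the list of bonds that change, and the note that the approach is endo with an s-cis arrangement. It had no geometry, no energy and no charge from any calculation. What anyone can read off the drawings is this. The reaction is `CC(=O)O[C:3]([CH:8]=[CH2:4])=[CH2:5].O=C[CH:9]=[CH2:6]>>CC(=O)O[C:3]1=[CH:8][CH2:4][C@H:9](C=O)[CH2:6][CH2:5]1`, and partner A is `[CH2:4]=[CH:8][C:3](=[CH2:5])OC(C)=O`, which bears C3, C4, C5 and C8, and partner B is `[CH2:6]=[CH:9]C=O`, which bears C6 and C9. In partner A the four carbons run C4, C8, C3, C5, and the acetate oxygen is attached to the inner carbon C3. In partner B the aldehyde group is attached to C9, and C6 is the free methylene end. Two bonds form, C4-C9 and C5-C6. C8-C3 rises to a double bond. C4-C8 drops to a single bond, C3-C5 drops to a single bond, and C9-C6 drops to a single bond. The product is a six-membered carbocycle, with the acetate on C3 and the aldehyde on C9 across the ring from each other.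

From there the forecaster reasoned as follows. The forecaster thought that the ester oxygen on C3 pushes electron density into the four-carbon unit, and that the buildup should be greatest at the neighbouring end, C5. The forecaster argued that the aldehyde pulls density away from its double bond, which would leave C6 as the poorest site. The forecaster concluded that C5 and C6 should make the strongest pairing, so the contact between them was expected to be the shorter of the two at the saddle point. The contact between C4 and C9 was expected to stay longer. On the barrier, the forecaster reasoned that a pushing group on one partner and a pulling group on the other should bring the frontier levels closer than in an unsubstituted pair, so the climb should come out below that of the bare pair. The forecaster judged that the reaction should release a lot of energy and that the partners should suit each other electronically, so the saddle point was expected to come early, with both new contacts still long.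

Now to the optimised saddle point, where the reacting atoms form a ring of six atoms. Take the contact at the acetate side of partner A to begin with. The geometry has C5-C6 measuring 2.00 Å at the transition state, against C5-C6 measuring 1.54 Å at the product end of the path. On that distance, the blind forecast of 2.12 Å for C5-C6 at the transition state came out 0.12 Å too long, which counts as a hit. The other contact joins the remote end of partner A to the carbon that carries the aldehyde. Here the structure shows C4-C9 measuring 2.70 Å, and the finished bond appears as C4-C9 measuring 1.55 Å at the product end of the path. The blind forecast of 2.52 Å for C4-C9 at the transition state came out 0.18 Å too short.

Distances say how close the atoms are; how much bonding there is needs another measure. For that, bond orders are Wiberg bond orders in the IAO basis and charges are IAO charges, at B3LYP-D3(BJ)/def2-SVP. By this measure C5-C6 has covered 50% of the way to its product bond order at the transition state, while C4-C9 has covered 18% of the way to its product bond order. Over the pair, on average the two forming bonds stand at 34% of their change in bond order. The old double bonds can be read the same way: the saddle point has C3-C5 with a bond order of 1.38 and C4-C8 with a bond order of 1.64. Charge has also moved between the molecules, for partner A has given up 0.16 e of charge at the transition state. As to where the saddle point lies along the way, the blind forecast that the transition state would be early holds: the saddle point is early.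

What remains is the height of the climb and the energy of the product. A word on conventions comes in at this point: what follows is electronic energy at ωB97M-V/def2-TZVP on geometries from B3LYP-D3(BJ)/def2-SVP in the gas phase wherever nothing else is named, with each barrier counted from the separated molecules. The ring closure comes with a reaction energy of -48.0 kcal/mol in electronic energy between the separate, relaxed molecules of the two sides at ωB97M-V/def2-TZVP//B3LYP-D3(BJ)/def2-SVP in the gas phase. The answer for the climb depends on the method used for the energy. One functional returns a 12.6 kcal/mol barrier in electronic energy above the separated molecules at M06-2X/6-311+G(d,p)//B3LYP-D3(BJ)/def2-SVP in the gas phase. The reference method of this account returns a 15.1 kcal/mol barrier in electronic energy above the separated molecules at ωB97M-V/def2-TZVP//B3LYP-D3(BJ)/def2-SVP in the gas phase. Set against that figure, the blind forecast of 16.5 kcal/mol for the barrier in electronic energy above the separated molecules at ωB97M-V/def2-TZVP//B3LYP-D3(BJ)/def2-SVP in the gas phase came out 1.4 kcal/mol too high, which counts as a hit.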